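For the step `N[c:1]1[nH][n:7][cH:3][c:5]1O>>N[C:1]12N[N:7]1[CH:3]=[C:5]2O`, what has to happen to the bonds, and what barrier does the step carry? Sorted by what happens to the bonds, this step stands with steps that start from one molecule, from two public data sets, recomputed at one level, in which likewise a carbon-nitrogen bond forms, an aromatic carbon-carbon bond becomes a double bond, an aromatic carbon-carbon bond becomes a single bond, two aromatic carbon-nitrogen bonds become single bonds and an aromatic nitrogen-nitrogen bond becomes a single bond. In the steps of one class the same bonds change and the same ones share an atom; the members have at most 10 non-hydrogen atoms. The bond to be made is C1-N7, and it forms across the ring. C1-C5 drops to a single bond, C5-C3 rises to a double bond and C3-N7 drops to a single bond. The reactant is one neutral molecule, a five-membered aromatic ring of three carbons and two adjacent nitrogens. C1 is bonded to C5 and to the ring nitrogen that carries a hydrogen; that nitrogen is bonded to N7, N7 to C3, and C3 to C5. C1 carries an amino group, C5 a hydroxy group and C3 one hydrogen, while N7 carries no hydrogen. C1 and N7 start as ring atoms with the hydrogen-carrying nitrogen between them. The product has two fused rings that share the new bond C1-N7: a three-membered ring of C1, N7 and the hydrogen-carrying nitrogen, and a four-membered ring of C1, N7, C3 and C5. C1 now carries the amino group and three ring bonds, and N7 is bonded to three ring atoms. Measured from the minimum at the reactant end of the path, the two barriers share one level, B3LYP-D3(BJ)/def2-SVP in the gas phase, which also gave geometries and harmonic frequencies; in this class one molecule passes through the saddle point. Vibrations keep half a quantum each even at absolute zero: the zero-point energy; its change on the way to the saddle point goes into the barrier. This step's barrier goes from 93.9 kcal/mol in electronic energy to 91.3 kcal/mol with zero-point energy: by -2.6 kcal/mol. Over 54 counted steps of the class: a median correction of -2.9 kcal/mol, -3.4 kcal/mol to -2.2 kcal/mol for four in five; this step's correction lies inside that range. Taking 2.9 kcal/mol off the electronic barrier of each of these steps gave the one with zero-point energy to within 0.7 kcal/mol in at least four cases in five: the margin to keep. Here: 93.9 kcal/mol less 2.9 kcal/mol leaves 91.0 kcal/mol, against 91.3 kcal/mol computed: 0.3 kcal/mol apart, inside the margin.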